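In the selenide `COc1cccc([Se:9]C)c1`, Se9 carries a methyl group and an aryl ring, and that ring bears a methoxy group meta to the selenium. In the peracid `[O:1]=[C:5]([O:4][OH:6])C(F)(F)F`, O6 carries H6 and is joined through O4 to the carbonyl carbon C5, which holds O1 and a trifluoromethyl group. The step as drawn is `COc1cccc([Se:9]C)c1.FC(F)(F)[C:5](=[O:1])[O:4][OH:6]>>COc1cccc([Se@:9](C)=[O:6])c1.FC(F)(F)[C:5]([OH:1])=[O:4]`. The step drawn here, read from left to right, is an oxidation of a selenide to the selenoxide by a peracid. Reading the two sides against each other, Se9-O6 forms and H6-O1 forms, while O6-H6 breaks and O6-O4 breaks. O6 thus ends on selenium as the oxygen of the selenoxide, and H6 ends on O1 of the acid `O=C(O)C(F)(F)F`. The two ends of the path are therefore fixed by the drawing, and the saddle point between them is what remains open. How high is the barrier? And what becomes of that number when the kind of energy changes? The convention has to be named before any value. Unless something else is named, an energy here is an electronic energy at ωB97M-V/def2-TZVP on geometries from B3LYP-D3(BJ)/def2-SVP in the gas phase and a barrier is counted from the complex of the two partners. On that footing the calculation finds a barrier of 14.0 kcal/mol at ωB97M-V/def2-TZVP//B3LYP-D3(BJ)/def2-SVP in the gas phase, in electronic energy, above the complex of the two partners. The zero-point energy is the first term to enter, and it brings a barrier of 12.9 kcal/mol at ωB97M-V/def2-TZVP//B3LYP-D3(BJ)/def2-SVP in the gas phase, in electronic energy with zero-point energy, above the complex of the two partners. As a cross-check of this term, at B3LYP-D3(BJ)/def2-SVP in the gas phase, electronic energy with zero-point energy in place of electronic energy lowers the barrier, counted from the complex of the two partners, by 1.1 kcal/mol. The enthalpy of activation is the enthalpy of the saddle point minus that of the starting complex, and it holds the zero-point and thermal energy of both structures. For this step the calculation reports a barrier of 12.7 kcal/mol at ωB97M-V/def2-TZVP//B3LYP-D3(BJ)/def2-SVP in the gas phase, in enthalpy, above the complex of the two partners. For the enthalpy term, the parallel comparison is that at B3LYP-D3(BJ)/def2-SVP in the gas phase, enthalpy in place of electronic energy lowers the barrier, counted from the complex of the two partners, by 1.3 kcal/mol. Free energy is the next kind, and it opens two further choices: how the low modes are treated and which standard state applies. The plain harmonic treatment gives a barrier of 13.0 kcal/mol at ωB97M-V/def2-TZVP//B3LYP-D3(BJ)/def2-SVP in the gas phase, in free energy (harmonic, 1 atm), above the complex of the two partners. Changing the standard state leads to a barrier of 13.0 kcal/mol at ωB97M-V/def2-TZVP//B3LYP-D3(BJ)/def2-SVP in the gas phase, in free energy (harmonic, 1 M), above the complex of the two partners. Treating the low modes after Grimme brings a barrier of 13.0 kcal/mol at ωB97M-V/def2-TZVP//B3LYP-D3(BJ)/def2-SVP in the gas phase, in free energy (low modes after Grimme, 1 atm), above the complex of the two partners. The same treatment with the other standard state brings a barrier of 13.0 kcal/mol at ωB97M-V/def2-TZVP//B3LYP-D3(BJ)/def2-SVP in the gas phase, in free energy (low modes after Grimme, 1 M), above the complex of the two partners. Here too a parallel comparison exists: at B3LYP-D3(BJ)/def2-SVP in the gas phase, free energy (low modes after Grimme, 1 M) in place of electronic energy moves the barrier, counted from the complex of the two partners, by 1.0 kcal/mol: the two values count as about the same. Where does the step lead once the saddle point is passed? The path shows a -44.4 kcal/mol reaction energy at ωB97M-V/def2-TZVP//B3LYP-D3(BJ)/def2-SVP in the gas phase, in electronic energy, between the minima at the two ends of the path. The path shows a -40.8 kcal/mol reaction energy at B3LYP-D3(BJ)/def2-SVP in the gas phase, in electronic energy, between the minima at the two ends of the path.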